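The forecaster in this case saw the structures, the bonds that change, the level and the medium, and it saw no number from the calculation. The reaction as drawn is `COC(OC)[C@H:4](C)[OH:9].FC[CH:2]=[O:5]>>COC(OC)[C:4](C)=[O:9].FC[CH2:2][OH:5]`. The step drawn here, read from left to right, is an uncatalysed transfer of two hydrogens from an alcohol to a carbonyl group. Partner A is `COC(OC)[C@H:4](C)[OH:9]`, which bears C4, H9, H4 and O9, and partner B is `[O:5]=[CH:2]CF`, which bears C2 and O5.

In partner A, C4 bears a methyl group, the hydroxyl oxygen O9, the hydrogen H4 and a carbon with two methoxy groups. In partner B, C2 is the aldehyde carbon, doubly bonded to O5, and its neighbour carries the fluorine. As drawn, H4 leaves C4 and ends on C2, while H9 leaves O9 and ends on O5. C4-O9 rises to a double bond and C2-O5 drops to a single bond.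

From these structures the forecaster reasoned that H4 would move as a hydride and H9 as a proton. The forecaster pictured the two transfers coupled through a cycle of C4, O9, H9, O5, C2 and H4. The shift of H4 between two carbons was expected to pass through a long, weak three-centre arrangement. H4-C4 should therefore be stretched at the saddle point but still unbroken. H9 was expected to be shared between the two oxygens, which should leave O9-H9 stretched as well.

The forecaster thought that the acetal carbon on C4 would make hydride release harder, and that the fluoromethyl group would make C2 a better hydride acceptor. The forecaster judged that these two effects would roughly cancel. The forecaster argued that trading an aldehyde and a secondary alcohol for a ketone and a primary alcohol would be mildly downhill. A transition state near the middle of the path, and so a central one, should come of that. The forecaster reasoned that a transfer with no catalyst and no solvent would carry an enthalpic cost, and that ordering two molecules into a cycle would add an entropic penalty. The forecaster inferred its barrier from those two costs.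

The bond to H4 is the place to begin. Partner A has an H4-C4 distance of 1.11 Å at the reactant end of the path, and the optimised saddle point has an H4-C4 distance of 1.35 Å at the transition state. The forecast of 1.38 Å for H4-C4 came out 0.03 Å too long, which counts as a hit. At the hydroxyl group, partner A has an O9-H9 distance of 0.97 Å at the reactant end of the path, and the saddle point has an O9-H9 distance of 1.16 Å at the transition state. The forecast of 1.20 Å for O9-H9 came out 0.04 Å too long, which counts as a hit. On the side of partner B, the same structure has an H4-C2 distance of 1.33 Å and an H9-O5 distance of 1.23 Å. The two new bonds end with an H4-C2 distance of 1.11 Å at the product end of the path and an H9-O5 distance of 0.97 Å.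

Bond orders come next, and by bond order is meant the Wiberg bond order in the IAO basis, by charge the IAO charge, at B3LYP-D3(BJ)/def2-SVP. The bond order of H4-C4 at the transition state, 0.44, and that of O9-H9, 0.48, are about the same. On the receiving side, the bond order of H4-C2 at the transition state, 0.47, is larger than that of H9-O5, 0.40. The two carbon-oxygen bonds stand at C4-O9 with a bond order of 1.26 at the transition state and C2-O5 with a bond order of 1.32. For H4, H4-C4 stands at 52% of its change in bond order, and H4-C2 stands at 50% of its change in bond order. H4-C4 and H4-C2 are about equally far along at the transition state. For H9, O9-H9 stands at 43% of its change in bond order at the transition state, and H9-O5 stands at 43% of its change in bond order. H9-O5 and O9-H9 are about equally far along at the transition state. Along the path H4-C4 and O9-H9 change together, and the path runs in one stage. Over all four bonds, the four forming and breaking bonds have made 47% of their change in bond order on average at the transition state, with a synchronicity of 0.94 at the transition state. The blind forecast that the transition state would be central holds: the saddle point is central.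

Charge passes between the molecules as well: partner A has given up 0.25 e of charge at the transition state, and partner B has taken up 0.25 e of charge at the transition state. At the carbon that gives up H4, the path has 0.10 e on C4 at the reactant end of the path and 0.26 e on C4 at the transition state. At the carbon that receives it, the path has 0.27 e on C2 at the reactant end of the path and 0.12 e on C2 at the transition state. For the two separated partners, the gap from the HOMO of partner B to the LUMO of partner A at B3LYP-D3(BJ)/def2-SVP, 8.8 eV, is larger than the gap from the HOMO of partner A to the LUMO of partner B at B3LYP-D3(BJ)/def2-SVP, 5.6 eV.

The energy of the step remains. What follows is free energy (harmonic, 1 M) at ωB97M-V/def2-TZVP on geometries from B3LYP-D3(BJ)/def2-SVP in the gas phase, with each barrier counted from the separated molecules, wherever nothing else is named. Reshaping the partners has its price: the electronic distortion energy of partner A at B3LYP-D3(BJ)/def2-SVP in the gas phase, 44.4 kcal/mol, is larger than that of partner B, 15.1 kcal/mol. Opposite this price stands an electronic interaction energy of -43.7 kcal/mol between the two distorted partners at the transition state at B3LYP-D3(BJ)/def2-SVP in the gas phase. The 44.4 kcal/mol of electronic energy to distort partner A, the 15.1 kcal/mol of electronic energy to distort partner B and the electronic interaction energy of -43.7 kcal/mol between them add up to the barrier of 15.8 kcal/mol in electronic energy above the separated molecules at B3LYP-D3(BJ)/def2-SVP in the gas phase. Across the whole step the calculation has a reaction energy that comes to -3.5 kcal/mol between the separate, relaxed molecules of the two sides, in free energy (harmonic, 1 M) at ωB97M-V/def2-TZVP//B3LYP-D3(BJ)/def2-SVP in the gas phase. For the saddle point it has a barrier that comes to 34.6 kcal/mol above the separated molecules, in free energy (harmonic, 1 M) at ωB97M-V/def2-TZVP//B3LYP-D3(BJ)/def2-SVP in the gas phase. The blind forecast of 38.0 kcal/mol for the barrier in free energy (harmonic, 1 M) above the separated molecules at ωB97M-V/def2-TZVP//B3LYP-D3(BJ)/def2-SVP in the gas phase came out 3.4 kcal/mol too high.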